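`C/[C:3](C1CCCC1)=[S+:1]\[O-:9].FC(F)(F)[C:8]#[CH:5]>>C[C@:3]1(C2CCCC2)[S:1][O:9][C:8](C(F)(F)F)=[CH:5]1`

`COc1ccc(/[C:3](C)=[S+:1]/[O-:9])cc1.FC(F)(F)[C:8]#[CH:5]>>COc1ccc([C@:3]2(C)[S:1][O:9][C:8](C(F)(F)F)=[CH:5]2)cc1`

Each of the two reactions drawn here, read from left to right, is a 1,3-dipolar cycloaddition of a sulfine (a thiocarbonyl oxide) to an alkyne.

The single change between the two structures is one group on C3 of the sulfine: a cyclopentyl group in the cyclopentyl member and a 4-methoxyphenyl group in the 4-methoxyphenyl member. Everything else in the reactants is shared. In each sulfine, C3 also carries a methyl group and is double-bonded to S1, which in turn is bound to O9; the formal positive charge is drawn on S1 and the formal negative charge on O9. The partner in both reactions is a terminal alkyne, with C5 and C8 joined by a triple bond, a hydrogen on C5 and a trifluoromethyl group on C8.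

Two bonds form in each reaction: C3-C5 joins the carbon end of the sulfine to the alkyne carbon bearing hydrogen, and O9-C8 joins the oxygen end to the alkyne carbon bearing the trifluoromethyl group. No bond breaks outright as drawn. C3-S1 drops to a single bond, and C5-C8 drops to a double bond.

The varied group is bound directly to C3, an atom that gains a bond. In the cyclopentyl member a carbon of the saturated ring is attached to C3. In the 4-methoxyphenyl member a carbon of the benzene ring is attached to C3, and the methoxy group stands at the opposite ring position, away from the reacting atoms.

Each product is a five-membered ring running C3, S1, O9, C8, C5 and carries no formal charges. Its C3 is a saturated carbon bearing the methyl group, the varied group, S1 and C5, and each product is drawn as one enantiomer.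

For either member a barrier is the height above the separated molecules; two barriers that lie 1.0 kcal/mol or less apart count as too close to call; the numbers compared are electronic energies at B3LYP-D3(BJ)/def2-SVP; the geometries come from the gas phase for both media. The cyclopentyl member's barrier stands at 11.6 kcal/mol and the 4-methoxyphenyl member's at 9.7 kcal/mol in the gas phase; between the two lies a gap of 1.9 kcal/mol, the 4-methoxyphenyl member being the lower. In a conductor-like polarizable continuum model of toluene the barrier is 12.5 kcal/mol for the cyclopentyl member and 10.9 kcal/mol for the 4-methoxyphenyl member; the 4-methoxyphenyl member's is the lower by 1.6 kcal/mol. Between the gas phase and the conductor-like model of toluene the two barriers move by +0.9 kcal/mol (the cyclopentyl member) and +1.2 kcal/mol (the 4-methoxyphenyl member): the gap (the 4-methoxyphenyl member's barrier less the cyclopentyl member's) goes from -1.9 kcal/mol to -1.6 kcal/mol and so moves by 0.3 kcal/mol. With 562 pairs of 457 reactions of this class counted, the median size of a barrier's move is 1.6 kcal/mol, that of a gap's move 0.2 kcal/mol; 0.5 kcal/mol or less holds for eight of ten gaps; counted over the 276 pairs whose gap is called in the gas phase: the same order in the conductor-like model of toluene in 243, the other order in none, too close to call in 33; the count holds this pair too. As for a further pair of this class, what the gap is in the gas phase serves as the estimate in the conductor-like model of toluene, and 0.5 kcal/mol is what eight of ten keep within; against a gap's 0.2 kcal/mol, a barrier's own median move is 1.6 kcal/mol: twice as much or more; these numbers are on the change of medium alone, not on how true the continuum model is. Here the gap moves by 0.3 kcal/mol and so lies within the 0.5 kcal/mol that eight of ten keep; the pair's order holds: the 4-methoxyphenyl member has the lower barrier in the gas phase and in the conductor-like model of toluene.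

How often such an estimate holds was counted on some computed cases of the class; for further cases it may hold less often.

The def2-SVP basis is too small for the bonds of oxidised sulfur. The gas-phase barriers are better taken from ωB97M-V/def2-TZVP, which on the same geometries gives 21.2 kcal/mol for the cyclopentyl member and 18.5 kcal/mol for the 4-methoxyphenyl member.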